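Which bonds change in the step `COC(=O)[C:5]1=[C:1](c2cccnc2)[C@@H:6]2O[C@H:9]1[CH:3]=[CH:4]2>>COC(=O)[C:5]#[C:1]c1cccnc1.o1[cH:6][cH:4][cH:3][cH:9]1`, and how high is its barrier?

On the left, C5 carries the methyl ester group and C1 carries a pyridine ring, joined through a ring carbon with one further carbon between that point and the nitrogen. C5 and C1 are the two ends of a carbon-carbon double bond. C1 has C6 as its neighbour in the ring, and C5 has C9. C6 and C9 each carry one hydrogen and are linked by the bridging oxygen. The remaining two ring atoms, C3 and C4, each carry one hydrogen and share another carbon-carbon double bond; C3 is bonded to C9 and C4 to C6. The carbon skeleton is thus a six-membered ring with an oxygen bridge across it, and that bridge closes two five-membered rings, one through each double bond.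

On the right stand two molecules. One is the alkyne, which holds the ester group and the pyridine ring at its two ends. The other is furan, whose five-membered ring holds the oxygen and the four carbons C6, C4, C3 and C9. Two bonds join these fragments on the left. C6-C1 breaks and C9-C5 breaks. C5-C1 rises to a triple bond. C6-C4 rises to a double bond, and so does C3-C9, while C4-C3 drops to a single bond. Both carbon-oxygen bonds stay in place, and the ester group and the pyridine ring keep all their bonds. In the electron count, the pairs of the two broken bonds and one pair from C4-C3 become the added bonds of C6-C4, C3-C9 and C5-C1 in the same step. That leaves the height of the barrier.

No structure was relaxed in a solvent: each number there rests on single points at the gas-phase geometries and is set against the gas phase; energies are electronic, at B3LYP-D3(BJ)/def2-SVP, the barrier counted from the minimum at the reactant end of the path; 0.5 kcal/mol or less counts as about the same. The calculation finds a barrier of 35.6 kcal/mol in the gas phase. With the conductor-like model, acetonitrile raises the barrier by 0.1 kcal/mol; toluene raises it by 0.1 kcal/mol: both count as about the same as in the gas phase. With SMD, acetonitrile raises the barrier by 0.7 kcal/mol; toluene raises it by 0.6 kcal/mol. For acetonitrile SMD leaves the barrier 0.6 kcal/mol above the conductor-like model's, the larger of the two gaps between the models. By charge is meant the IAO charge. The labelled atoms are the carbons C1, C3, C4, C5, C6 and C9 of the ring as drawn; at them C6-C1 and C9-C5 break, C6-C4 and C3-C9 rise to double bonds, C5-C1 rises to a triple bond and C4-C3 drops to a single bond. The labelled atoms bear about as much charge, whatever its sign, at the transition state as at the reactant end of the path. In every 100 steps computed alike whose labelled atoms bear about as much charge, signs aside, at the transition state, acetonitrile in the conductor-like model lowers the barrier in 51, raises it in 16 and leaves it about the same in 33: this step belongs to the 33 with about the same barrier; in SMD acetonitrile raises this step's barrier.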